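Five atoms make up the ring in which the bonds change at the saddle point of this reaction: `[CH:4]#[N+:1][NH-:9].CN(C)C(=O)[CH:8]=[CH2:7]>>CN(C)C(=O)[C@@H:8]1[NH:9][N:1]=[CH:4][CH2:7]1`. Three of them come from the three-atom reactant `[CH:4]#[N+:1][NH-:9]`, a chain of C4, N1 and N9. C4 carries one hydrogen and a triple bond to N1, N1 bears a formal plus charge, and N9 carries one hydrogen and a formal minus charge. The other two come from the alkene `[CH2:7]=[CH:8]C(=O)N(C)C`. There C7 is the terminal methylene end of the double bond, and C8 is the carbon that carries the dimethylamide group.

Now read the product. C4 is joined to C7, and N9 is joined to C8. The carbon end of the chain goes to the methylene end of the alkene, and the nitrogen end goes to the carbon with the amide on it. C4-C7 and N9-C8 are the two new bonds, and they form in the same step. These two links close the chain onto the alkene, so the product has a five-membered ring of C8, N9, N1, C4 and C7. In that ring C7-C8 drops to a single bond, and C4-N1, triple in the reactant, is a double bond. Both formal charges are gone as drawn. C4 and N9 each keep their hydrogen, and C8 is now a stereocentre with a hydrogen, N9, C7 and the amide carbonyl carbon around it. At the transition state the amide carbonyl group is s-cis to the reacting C7-C8 double bond.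

How high is the pass on the way to this product? Each number in a solvent rests on single points at the gas-phase geometries, in electronic energy at B3LYP-D3(BJ)/def2-SVP, and is set against the gas phase; the barrier is counted from the complex of the two partners; up to 0.5 kcal/mol counts as about the same. The path from the two partners to `CN(C)C(=O)[C@H:8]1[CH2:7][CH:4]=[N:1][NH:9]1` crosses a barrier of 8.4 kcal/mol in the gas phase. C8 carries the dimethylamide group through the whole step, and the bonds of that group stay as drawn. The conductor-like model lowers the barrier by 0.7 kcal/mol in acetonitrile and lowers it by 0.3 kcal/mol in toluene: the second counts as about the same as in the gas phase. SMD lowers the barrier by 0.8 kcal/mol in acetonitrile and lowers it by 0.6 kcal/mol in toluene. Which of the two continuum models is used, the conductor-like one or SMD, moves the barrier by no more than 0.5 kcal/mol for either solvent. The charges are IAO charges. The labelled atoms are C4, N1 and N9 of the three-atom reactant and C7 and C8 of the alkene, and at them C4-C7 and N9-C8 form, C7-C8 drops to a single bond, and C4-N1 goes from a triple to a double bond. At the transition state the labelled atoms bear 0.23 e less charge, signs aside, than at the reactant end of the path. Of every 100 steps computed alike whose labelled atoms bear over 0.10 e less charge, signs aside, at the transition state, acetonitrile in the conductor-like model lowers the barrier in 31, leaves it about the same in 35 and raises it in 34: this step is one of the 31 with the lower barrier; in SMD acetonitrile lowers this step's barrier.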